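`c1ccc([C@H:4]([F:1])[CH2:9][SiH3:7])nc1>>[F:1][SiH3:7].c1ccc([CH:4]=[CH2:9])nc1`

`COC(=O)c1ccc([C@@H:4]([F:1])[CH2:9][SiH3:7])cc1>>COC(=O)c1ccc([CH:4]=[CH2:9])cc1.[F:1][SiH3:7]`

As drawn, from left to right, either reaction is a four-centre beta-elimination of a 2-substituted ethylsilane.

The single change between the two structures is the group on C4. In the 2-pyridyl member this group is a pyridine ring, joined to C4 through the ring carbon next to the ring nitrogen. In the 4-(methoxycarbonyl)phenyl member it is a benzene ring that carries a methyl ester para to the bond to C4. The rest of the drawing is common to both molecules. Each is a two-carbon chain in which the stereocentre C4 bears fluorine F1, one hydrogen and the ring, and the methylene carbon C9 bears a silyl group with silicon Si7. In both reactions the new bond Si7-F1 forms, and Si7-C9 and C4-F1 break. C9-C4 rises to a double bond. The varied group therefore stands directly on a reacting atom, C4, which is bonded to F1 in the reactant. The ring nitrogen of the 2-pyridyl member lies two bonds from C4. The products of each reaction are fluorosilane, which contains Si7 and F1, and an alkene with the ring on C4 and C9 as its methylene end.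

The zero of both barriers is the reactant at its lowest located minimum; which barrier is the lower is said only for gaps over 1.0 kcal/mol; one set of geometries, from the gas phase, serves both media; every barrier below is an electronic energy at B3LYP-D3(BJ)/def2-SVP.

In the gas phase the barrier is 34.8 kcal/mol for the 2-pyridyl member and 32.2 kcal/mol for the 4-(methoxycarbonyl)phenyl member; between the two lies a gap of 2.6 kcal/mol, the 4-(methoxycarbonyl)phenyl member being the lower.

The barriers in a conductor-like polarizable continuum model of acetonitrile are 30.3 kcal/mol for the 2-pyridyl member and 28.9 kcal/mol for the 4-(methoxycarbonyl)phenyl member: the 4-(methoxycarbonyl)phenyl member has the lower barrier, by 1.4 kcal/mol.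

With the change of medium the 2-pyridyl member's barrier moves by -4.5 kcal/mol and the 4-(methoxycarbonyl)phenyl member's by -3.3 kcal/mol; the 4-(methoxycarbonyl)phenyl member's barrier less the 2-pyridyl member's makes a gap of -2.6 kcal/mol before the change and of -1.4 kcal/mol after, a move of 1.2 kcal/mol.

With 176 pairs of 134 reactions of this class counted, a gap moves by 0.9 kcal/mol in the median where a barrier moves by 2.8 kcal/mol (sizes alone), and by 2.2 kcal/mol or less in eight pairs of ten; of the 144 pairs whose gap is called in the gas phase, the order in the conductor-like model of acetonitrile is the same in 128, the reverse in 3 and too close to call in 13; the class's count takes in this pair too.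

If a further pair of this class is in question, the gap in the gas phase carries over to the conductor-like model of acetonitrile as it is, within 2.2 kcal/mol in eight cases of ten; the barriers themselves move at least twice as far: 2.8 kcal/mol in the median against 0.9 kcal/mol; these numbers leave aside how near the continuum model comes to the truth.

This pair's own move of the gap, 1.2 kcal/mol, lies within the 2.2 kcal/mol that covers eight cases of ten; the order of the two holds, with the 4-(methoxycarbonyl)phenyl member the lower in the gas phase as in the conductor-like model of acetonitrile.

How often such an estimate holds was counted on some computed cases of the class; for further cases it may hold less often.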